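A: On the left of `C/[CH:8]=[C:3](N)/[C:6](C)=[C:9](\C)N>>C[CH:8]1[C:3](N)=[C:6](C)[C:9]1(C)N`, C8 carries a methyl group and a hydrogen, C3 an amino group, C6 a methyl group, and C9 a methyl group and an amino group.

B: So both ends of the chain carry substituents. What changes?

A: C9-C8 forms. The product carries a four-membered ring. C3-C8 drops to a single bond, C6-C9 drops to a single bond, and C3-C6 rises to a double bond.

B: Where does the geometry come from?

A: The saddle point and the minima on both sides were optimised at B3LYP-D3(BJ)/def2-SVP, in the gas phase. At the saddle point the reacting atoms form a ring of four atoms. Every other level is a single point on those geometries.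

B: Then the open questions are these. How high is the barrier at that level? What number does each other level give for this saddle point? And what separates the two ends of the path?

A: Energies are given in electronic energy at B3LYP-D3(BJ)/def2-SVP in the gas phase, unless something else is named, and a barrier is counted from the minimum at the reactant end of the path. The calculation places the saddle point at a barrier of 31.5 kcal/mol in electronic energy above the minimum at the reactant end of the path at B3LYP-D3(BJ)/def2-SVP in the gas phase.

B: And B3LYP/def2-SVP?

A: That single point gives a barrier of 32.1 kcal/mol in electronic energy above the minimum at the reactant end of the path at B3LYP/def2-SVP//B3LYP-D3(BJ)/def2-SVP in the gas phase.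

B: And the next level?

A: Its single point comes to a barrier of 35.4 kcal/mol in electronic energy above the minimum at the reactant end of the path at M06-2X/def2-TZVP//B3LYP-D3(BJ)/def2-SVP in the gas phase.

B: And ωB97M-V/def2-TZVP?

A: For this saddle point the computed value is a barrier of 34.1 kcal/mol in electronic energy above the minimum at the reactant end of the path at ωB97M-V/def2-TZVP//B3LYP-D3(BJ)/def2-SVP in the gas phase.

B: Now the two ends of the path. What separates the minima?

A: The calculation finds a 7.9 kcal/mol reaction energy in electronic energy between the minima at the two ends of the path at B3LYP-D3(BJ)/def2-SVP in the gas phase. Next stands an 8.2 kcal/mol reaction energy in electronic energy between the minima at the two ends of the path at B3LYP/def2-SVP//B3LYP-D3(BJ)/def2-SVP in the gas phase. Then comes a 7.3 kcal/mol reaction energy in electronic energy between the minima at the two ends of the path at M06-2X/def2-TZVP//B3LYP-D3(BJ)/def2-SVP in the gas phase. The last single point yields a 5.2 kcal/mol reaction energy in electronic energy between the minima at the two ends of the path at ωB97M-V/def2-TZVP//B3LYP-D3(BJ)/def2-SVP in the gas phase.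

B: How far does each level lie from the one that found the geometry? Start with the dispersion term.

A: At B3LYP-D3(BJ)/def2-SVP, in electronic energy, the D3(BJ) dispersion term moves the barrier, counted from the minimum at the reactant end of the path, by 0.6 kcal/mol, which counts as about the same.

B: And the two remaining levels, taken in the same order?

A: Set against B3LYP-D3(BJ)/def2-SVP, M06-2X/def2-TZVP//B3LYP-D3(BJ)/def2-SVP raises the barrier, counted from the minimum at the reactant end of the path, by 3.9 kcal/mol, both in electronic energy in the gas phase. Set against B3LYP-D3(BJ)/def2-SVP, ωB97M-V/def2-TZVP//B3LYP-D3(BJ)/def2-SVP raises the barrier, counted from the minimum at the reactant end of the path, by 2.6 kcal/mol, both in electronic energy in the gas phase.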